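A: In `C[C@@:8]1([CH:6]=O)[CH:1]=[CH:5][CH:7]=[C:3]1c1ccco1>>C[C:8]1=[C:3](c2ccco2)[CH:7]=[CH:5][C@H:1]1[CH:6]=O`, the bond C6-C1 has to form and the bond C6-C8 has to break.

B: What is C6, and what are its two partners?

A: C6 is the formyl carbon. In the reactant it is bonded to C8, a ring carbon that also bears a methyl group. The ring has five carbons, and C3 carries the furan ring. C1 and C8 are neighbours in that ring, so the formyl carbon moves from one ring atom to the next.

B: The ring bonds are drawn differently on the two sides. What changes there?

A: C8-C3 rises to a double bond, and C1-C5 drops to a single bond. C5-C7 rises to a double bond, and C7-C3 drops to a single bond. C1 keeps its hydrogen and gains the formyl group, while C8 keeps its methyl group.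

A: The step drawn here, read from left to right, is a [1,5]-sigmatropic shift of an acyl group around a cyclopentadiene ring.

B: How high is the saddle point? And how many numbers can the word barrier stand for on this one step?

A: Let us fix the convention: unless the sentence names something else, read every energy as electronic energy at ωB97M-V/def2-TZVP on geometries from B3LYP-D3(BJ)/def2-SVP in the gas phase and every barrier as measured from the reactant at its lowest located minimum. For this step the calculation finds a 17.0 kcal/mol barrier at ωB97M-V/def2-TZVP//B3LYP-D3(BJ)/def2-SVP in the gas phase, in electronic energy, above the reactant at its lowest located minimum.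

B: Keep those geometries and change the level. What comes out?

A: On the geometries optimised at B3LYP-D3(BJ)/def2-SVP, the saddle point's and those of the minima on both sides, the barrier in electronic energy above the reactant at its lowest located minimum in the gas phase comes to 15.9 kcal/mol at B3LYP-D3(BJ)/def2-SVP, 16.2 kcal/mol at B3LYP-D3(BJ)/def2-TZVP, 15.8 kcal/mol at M06-2X/6-311+G(d,p), 15.4 kcal/mol at M06-2X/def2-TZVP and 17.0 kcal/mol at ωB97M-V/def2-TZVP.

B: Take the level of the geometries as the reference. What does the same functional do on the other basis set?

A: In electronic energy in the gas phase, the change from B3LYP-D3(BJ)/def2-SVP to B3LYP-D3(BJ)/def2-TZVP//B3LYP-D3(BJ)/def2-SVP moves the barrier, counted from the reactant at its lowest located minimum, by 0.3 kcal/mol: the two values count as about the same.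

B: Now the functional that appears with two basis sets. What about the one with the diffuse functions?

A: In electronic energy in the gas phase, the change from B3LYP-D3(BJ)/def2-SVP to M06-2X/6-311+G(d,p)//B3LYP-D3(BJ)/def2-SVP moves the barrier, counted from the reactant at its lowest located minimum, by 0.1 kcal/mol: the two values count as about the same.

B: And its partner?

A: In electronic energy in the gas phase, the change from B3LYP-D3(BJ)/def2-SVP to M06-2X/def2-TZVP//B3LYP-D3(BJ)/def2-SVP moves the barrier, counted from the reactant at its lowest located minimum, by 0.5 kcal/mol: the two values count as about the same.

B: Where does the step lead, once the formyl group stands on C1?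

A: The step has a reaction energy of 0.0 kcal/mol at B3LYP-D3(BJ)/def2-SVP in the gas phase, in electronic energy, between the minima at the two ends of the path. It also has a reaction energy of -0.6 kcal/mol at ωB97M-V/def2-TZVP//B3LYP-D3(BJ)/def2-SVP in the gas phase, in electronic energy, between the minima at the two ends of the path.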